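`CC[C:7](C)=[N+:3]=[N-:9].C[C:4]#[CH:2]`

Two bonds have to be made here: C7-C4 forms between the diazo carbon and the inner carbon of the alkyne, and N9-C2 forms between the end nitrogen and the alkyne carbon that carries the hydrogen. Nothing is cut outright. As drawn, C4-C2 drops to a double bond, and C7-N3 drops to a single bond.

The two starting materials are `CC[C:7](C)=[N+:3]=[N-:9]`, with an ethyl and a methyl group on C7, and `C[C:4]#[CH:2]`, with a methyl group on C4. The product is `CC[C@@:7]1(C)[N:3]=[N:9][CH:2]=[C:4]1C`. In it C7 is joined to four different neighbours: ethyl, methyl, N3 and C4. The methyl group of the alkyne ends up next to that carbon.

At the saddle point the reacting atoms C7, N3, N9, C2 and C4 form a ring of five atoms. Its geometry, and those of the starting materials and the product, were optimised at B3LYP-D3(BJ)/def2-SVP in the gas phase. The other levels used below take these geometries as they stand and only work out the energy anew.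

For someone who plans a synthesis, a barrier quoted for such a ring closure is one number at one level. What does the barrier of this step come to at the level of the geometries? What do the other two levels give for it? How many kilocalories lie between their answers and the starting value?

A word on conventions comes before any energy: unless something else is named, an energy here is an electronic energy at B3LYP-D3(BJ)/def2-SVP in the gas phase, and a barrier is counted from the separated molecules.

Now the height of the climb from the free diazo compound and the free alkyne to the saddle point. As computed, on the geometries optimised at B3LYP-D3(BJ)/def2-SVP, the saddle point's and those of the minima on both sides, the barrier in electronic energy above the separated molecules in the gas phase comes to 12.0 kcal/mol at B3LYP-D3(BJ)/def2-SVP, 14.7 kcal/mol at M06-2X/6-311+G(d,p) and 15.0 kcal/mol at ωB97M-V/def2-TZVP.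

Next, what the ring closure gives back. From the optimisation itself comes a -56.5 kcal/mol reaction energy in electronic energy between the separate, relaxed molecules of the two sides at B3LYP-D3(BJ)/def2-SVP in the gas phase. The second level yields a -57.8 kcal/mol reaction energy in electronic energy between the separate, relaxed molecules of the two sides at M06-2X/6-311+G(d,p)//B3LYP-D3(BJ)/def2-SVP in the gas phase. The third level yields a -59.8 kcal/mol reaction energy in electronic energy between the separate, relaxed molecules of the two sides at ωB97M-V/def2-TZVP//B3LYP-D3(BJ)/def2-SVP in the gas phase.

That leaves the distances between the barriers, taken in the same order of levels. Set against B3LYP-D3(BJ)/def2-SVP, M06-2X/6-311+G(d,p)//B3LYP-D3(BJ)/def2-SVP raises the barrier, counted from the separated molecules, by 2.7 kcal/mol, both in electronic energy in the gas phase. Set against B3LYP-D3(BJ)/def2-SVP, ωB97M-V/def2-TZVP//B3LYP-D3(BJ)/def2-SVP raises the barrier, counted from the separated molecules, by 3.0 kcal/mol, both in electronic energy in the gas phase.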